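Notes to self on the step `CCC[CH2:1][C:8]#[N:2]>>CCC[CH2:1][N+:2]#[C-:8]`. Two bonds change here: C1-N2 forms and C1-C8 breaks. Nothing else in the skeleton is touched. The propyl chain stays on C1 throughout, and C8 and N2 stay joined to each other by a triple bond on both sides of the arrow.

Reading the drawn structures: in `CCC[CH2:1][C:8]#[N:2]` the methylene carbon C1 is attached to C8, the carbon of the cyano group, and N2 is the terminal atom. In `CCC[CH2:1][N+:2]#[C-:8]` the same two-atom unit is attached the other way round. C1 now holds N2, which carries a formal positive charge, and C8 is terminal with a formal negative charge. So the two-atom unit has to swing round while C1 passes from one of its ends to the other. At the saddle point the reacting atoms C1, C8 and N2 form a ring of three atoms.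

The saddle point and the minima on both sides were optimised once, and each further level is a single point on those geometries. Convention for everything below: the level is B3LYP-D3(BJ)/def2-SVP in the gas phase and the energies are given in electronic energy, unless something else is named; a barrier is counted from the minimum at the reactant end of the path.

Questions to keep in mind. How high is the climb from the reactant-end minimum to the three-membered saddle point? How much does that number move when only the level changes?

Barriers, level by level. The calculation gives a barrier of 63.9 kcal/mol in electronic energy above the minimum at the reactant end of the path at B3LYP/def2-SVP//B3LYP-D3(BJ)/def2-SVP in the gas phase. Next it gives a barrier of 63.6 kcal/mol in electronic energy above the minimum at the reactant end of the path at B3LYP-D3(BJ)/def2-SVP in the gas phase. The third value is a barrier of 59.3 kcal/mol in electronic energy above the minimum at the reactant end of the path at M06-2X/def2-TZVP//B3LYP-D3(BJ)/def2-SVP in the gas phase.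

Reaction energies, same order of levels. The calculation gives a reaction energy of 20.4 kcal/mol in electronic energy between the minima at the two ends of the path at B3LYP/def2-SVP//B3LYP-D3(BJ)/def2-SVP in the gas phase. Next it gives a reaction energy of 20.2 kcal/mol in electronic energy between the minima at the two ends of the path at B3LYP-D3(BJ)/def2-SVP in the gas phase. The third value is a reaction energy of 20.2 kcal/mol in electronic energy between the minima at the two ends of the path at M06-2X/def2-TZVP//B3LYP-D3(BJ)/def2-SVP in the gas phase.

Now the shifts of the barrier. To begin, at B3LYP-D3(BJ)/def2-SVP, in electronic energy, the D3(BJ) dispersion term moves the barrier, counted from the minimum at the reactant end of the path, by 0.3 kcal/mol, which counts as about the same. As for the remaining shift, going from B3LYP-D3(BJ)/def2-SVP to M06-2X/def2-TZVP//B3LYP-D3(BJ)/def2-SVP, in electronic energy in the gas phase, lowers the barrier, counted from the minimum at the reactant end of the path, by 4.4 kcal/mol.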